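`C/[CH:4]=[N+:1](/C)[O-:2].FC[C:5]#[CH:8]>>C[C@H:4]1[N:1](C)[O:2][CH:8]=[C:5]1CF`

`C/[CH:4]=[N+:1](/C)[O-:2].FC(F)(F)OC[C:5]#[CH:8]>>C[C@H:4]1[N:1](C)[O:2][CH:8]=[C:5]1COC(F)(F)F`

The two reactions shown share their class: either one, taken from left to right as drawn, is a 1,3-dipolar cycloaddition of a nitrone to an alkyne.

One swap separates the two drawings: the fluoro member carries a fluorine atom where the trifluoromethoxy member carries a trifluoromethoxy group. Left-hand side of each, for my notes: two molecules. The nitrone appears in both, with C4 double-bonded to the positively charged N1, and N1 bonded to the negatively charged O2. Its partner is a terminal alkyne, C5 triple-bonded to C8, with C8 bearing a hydrogen and C5 bearing a methylene carbon. Right-hand side of each: one molecule, a five-membered ring running C4, N1, O2, C8, C5. New on the right, for both members: C4-C5 forms and O2-C8 forms, and these close the ring. The C4-N1 double bond drops to a single bond, the C5-C8 triple bond drops to a double bond, and the formal charges on N1 and O2 are gone. The swapped group sits on the methylene carbon attached to C5, on both sides. So it is further off: that methylene is next to C5, and the fluorine atom or trifluoromethoxy group stands one bond beyond it, on no atom whose bonds change.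

The reaction energies compared are electronic ones, from the single level B3LYP-D3(BJ)/def2-SVP; the same structures, those optimised in the gas phase, are used in both media; lower means further towards the negative; at 1.0 kcal/mol or less apart, two reaction energies are too close to call; right-hand side less left-hand side, taken between the separate, relaxed molecules of the two sides: that is either member's reaction energy.

For the reaction energy in the gas phase the calculation returns -51.7 kcal/mol for the fluoro member and -53.1 kcal/mol for the trifluoromethoxy member: a difference of 1.4 kcal/mol, and the trifluoromethoxy member lies lower.

The reaction energies in a conductor-like polarizable continuum model of toluene are -48.8 kcal/mol (the fluoro member) and -50.0 kcal/mol (the trifluoromethoxy member): the trifluoromethoxy member is lower in reaction energy by 1.2 kcal/mol.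

The difference, the trifluoromethoxy member's reaction energy less the fluoro member's, is itself a reaction energy: that of a formal exchange, the trifluoromethoxy member's reaction run forwards and the fluoro member's run backwards.

The fluoro member's reaction energy shifts by +2.9 kcal/mol between the gas phase and the conductor-like model of toluene; the trifluoromethoxy member's shifts by +3.1 kcal/mol; that takes the difference from -1.4 kcal/mol to -1.2 kcal/mol: a change of 0.2 kcal/mol.

For 482 counted pairs from 461 reactions of the class, by size, reaction energies shift by 2.9 kcal/mol in the median and differences change by 0.2 kcal/mol; eight in ten differences change by no more than 0.5 kcal/mol; of 315 pairs with a lower member in the gas phase, that member is still the lower in the conductor-like model of toluene in 299, the other one in none, and the call is too close in 16; this pair is one of the pairs counted for the class.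

For one more pair from the class, estimate the difference in the conductor-like model of toluene by the one in the gas phase; eight times out of ten the two lie within 0.5 kcal/mol; the ranking is kept in 299 of 315 ranked pairs; a difference changes by 0.2 kcal/mol in the median, a reaction energy on its own shifts by 2.9 kcal/mol: at least twice as much; the accuracy of the continuum model is not what these counts test.

Held against that rule, this pair's difference changes by 0.2 kcal/mol, within the rule's 0.5 kcal/mol; the trifluoromethoxy member stays the lower member, in the gas phase and in the conductor-like model of toluene.

How often such an estimate holds was counted on some computed cases of the class; for further cases it may hold less often.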